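How high is the barrier to swinging one naphthalene past its neighbour in this chain of rings? We turn to the drawing.

`c12cccc(c1[c:1]([c:9]([cH:5]c2)-[c:8]1[cH:2]c(c(c2c(OC)cc[cH:6][c:3]21)O)-c1c2c(c(OC)ccc2)c(cc1)O)[OH:10])OC`

No bond forms or breaks here, and start and end are drawn alike. Each naphthalene in the chain carries a hydroxy group and a methoxy group. The moving part is the bond C8-C9, which joins the central naphthalene at C8 to an outer naphthalene at C9. The origin of both energies and geometries is OrbMol v2 (a neural network potential). Now we take the atoms around that bond in turn, writing each on the board. What happens here is the passage of two joined aromatic rings through a common plane. Of the four atoms beside the axis, C1 bears a hydroxy group, C5 bears a hydrogen, C3 belongs to a fused ring and C2 bears a hydrogen. Going through the plane brings C3 past C5 and C2 past C1.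

The forecaster read this as a biaryl hemmed in at two of the four positions around the axis, though only by small groups, with the peri hydrogen H6 acting as a real ortho substituent beside C8. The rings were pictured as well twisted at the start and short of perpendicular, with H6 and the hydroxy group pushing them apart and some conjugation pulling them back toward the plane. The hydroxy hydrogen was taken to point at the peri methoxy oxygen on its own naphthalene and to keep that internal hydrogen bond throughout, leaving O10 to offer only lone pairs to H2. In the flat form, H5 passing H6 was judged the main cost, much like the squeeze in a phenylnaphthalene, while O10 passing H2 was thought to add a lesser cost, softened by weak attraction between oxygen and hydrogen. Ring bending and splaying of the angles at C8 and C9 were counted on to give back part of that strain, and the far naphthyl group beside C2 was allowed only faint buttressing. The forecaster therefore settled on a moderate barrier, far too low for lasting atropisomers along this bond.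

Now we go to the calculation. Gas-phase electronic energy is meant, measured from the first minimum. On that scale we find a saddle point 20.3 kcal/mol above the start. One starting conformer underlies the barrier. The end lies at 0.1 kcal/mol against the start, which counts as level. How far does the forecast stand from the calculation? The guess for the barrier, 14.0 kcal/mol, lay 6.3 kcal/mol too low.

What do the rings do along the way? In the starting form the angle between the two ring planes is about 65°, at the top of the barrier 15°, in the final form about 70°. The guess for the twist at the start, 68°, lay about 3° too wide. The dihedral angle C3-C8-C9-C1 is 160° at the top of the barrier.

How tight do the contacts get? At the top of the barrier, where C3 meets C5, H6···H5 is down to 1.65 Å. Where C2 passes C1, H2···O10 closes to 2.01 Å at the top of the barrier.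

What gives way in the skeleton around the axis? In the starting form the angle C3-C8-C9 is 121°, at the top of the barrier 126°, in the final form 121°. At the top of the barrier C8-C9 measures 1.51 Å; it is 1.49 Å in the starting form and 1.49 Å in the final form.

We finish by labelling the board with the origin of these numbers. The potential imitates ωB97M-V/def2-TZVPD. A last line goes underneath, marking the extent of the work. Only this passage was computed, not the one that brings C3 past C1.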